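In the reaction `CO[C:3]1=[C:8](c2ccncc2)[CH2:4][S:9](=O)(=O)[CH2:1]1>>CO[C:3]([C:8](c1ccncc1)=[CH2:4])=[CH2:1].O=[S:9]=O`, the bonds that have to break are C4-S9 and C1-S9, and no new bond joins atoms that were apart. As drawn, from left to right, this step is a cheletropic loss of sulfur dioxide from a 3-sulfolene to a diene. The reactant is a five-membered ring of S9, C1, C3, C8 and C4, in which S9 carries two oxygens, C3 the methoxy group and C8 the pyridine ring. Once both carbons have let go of S9, it leaves as `O=S=O`, and C1 and C4 are the methylene ends of `[CH2:1]=[C:3](OC)[C:8](=[CH2:4])c1ccncc1`. C4-C8 rises to a double bond, and so does C3-C1, while C8-C3 drops to a single bond.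

The saddle point and the minima on both sides were optimised at B3LYP-D3(BJ)/def2-SVP in the gas phase, and each further level is a single point on those structures. How high is the barrier at the optimising level? What do the other levels give for this saddle point? How far does each stand from the value at the optimising level?

Barriers are counted from the reactant at its lowest located minimum; unless something else is named they are given in electronic energy, in the gas phase, at B3LYP-D3(BJ)/def2-SVP. The calculation places the saddle point at a barrier of 19.9 kcal/mol in electronic energy above the reactant at its lowest located minimum at B3LYP-D3(BJ)/def2-SVP in the gas phase. A first single point comes to a barrier of 20.3 kcal/mol in electronic energy above the reactant at its lowest located minimum at B3LYP/def2-SVP//B3LYP-D3(BJ)/def2-SVP in the gas phase. Changing the basis set alone yields a barrier of 22.2 kcal/mol in electronic energy above the reactant at its lowest located minimum at B3LYP-D3(BJ)/6-31G(d)//B3LYP-D3(BJ)/def2-SVP in the gas phase. A second functional with the original basis set brings a barrier of 26.4 kcal/mol in electronic energy above the reactant at its lowest located minimum at PBE0-D3(BJ)/def2-SVP//B3LYP-D3(BJ)/def2-SVP in the gas phase. Changing both functional and basis set leads to a barrier of 27.3 kcal/mol in electronic energy above the reactant at its lowest located minimum at ωB97X-D/6-311+G(d,p)//B3LYP-D3(BJ)/def2-SVP in the gas phase. The last level in the series assigns a barrier of 32.0 kcal/mol in electronic energy above the reactant at its lowest located minimum at ωB97M-V/def2-TZVP//B3LYP-D3(BJ)/def2-SVP in the gas phase.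

Now the two sides as separate molecules. The optimising level assigns the step a 6.8 kcal/mol reaction energy in electronic energy between the separate, relaxed molecules of the two sides at B3LYP-D3(BJ)/def2-SVP in the gas phase, and the first single point assigns it a 0.2 kcal/mol reaction energy in electronic energy between the separate, relaxed molecules of the two sides at B3LYP/def2-SVP//B3LYP-D3(BJ)/def2-SVP in the gas phase. Next come a 10.5 kcal/mol reaction energy in electronic energy between the separate, relaxed molecules of the two sides at B3LYP-D3(BJ)/6-31G(d)//B3LYP-D3(BJ)/def2-SVP in the gas phase and an 18.2 kcal/mol reaction energy in electronic energy between the separate, relaxed molecules of the two sides at PBE0-D3(BJ)/def2-SVP//B3LYP-D3(BJ)/def2-SVP in the gas phase. The series closes with a 9.6 kcal/mol reaction energy in electronic energy between the separate, relaxed molecules of the two sides at ωB97X-D/6-311+G(d,p)//B3LYP-D3(BJ)/def2-SVP in the gas phase and a 14.6 kcal/mol reaction energy in electronic energy between the separate, relaxed molecules of the two sides at ωB97M-V/def2-TZVP//B3LYP-D3(BJ)/def2-SVP in the gas phase.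

The barriers can now be set against the optimising level, one at a time. For the first single point, going from B3LYP-D3(BJ)/def2-SVP to B3LYP/def2-SVP//B3LYP-D3(BJ)/def2-SVP, in electronic energy in the gas phase, moves the barrier, counted from the reactant at its lowest located minimum, by 0.4 kcal/mol, which counts as about the same. For the change of basis set, going from B3LYP-D3(BJ)/def2-SVP to B3LYP-D3(BJ)/6-31G(d)//B3LYP-D3(BJ)/def2-SVP, in electronic energy in the gas phase, raises the barrier, counted from the reactant at its lowest located minimum, by 2.3 kcal/mol. With the second functional, going from B3LYP-D3(BJ)/def2-SVP to PBE0-D3(BJ)/def2-SVP//B3LYP-D3(BJ)/def2-SVP, in electronic energy in the gas phase, raises the barrier, counted from the reactant at its lowest located minimum, by 6.6 kcal/mol. Where functional and basis set both change, going from B3LYP-D3(BJ)/def2-SVP to ωB97X-D/6-311+G(d,p)//B3LYP-D3(BJ)/def2-SVP, in electronic energy in the gas phase, raises the barrier, counted from the reactant at its lowest located minimum, by 7.4 kcal/mol. Lastly, going from B3LYP-D3(BJ)/def2-SVP to ωB97M-V/def2-TZVP//B3LYP-D3(BJ)/def2-SVP, in electronic energy in the gas phase, raises the barrier, counted from the reactant at its lowest located minimum, by 12.2 kcal/mol.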